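Begin at the reactant end of the path, before any bond has started to change. You have two neutral molecules side by side, and the whole step reads `[CH3:3][OH:5].C[C@H](c1ccoc1)[CH:4]=[O:7]>>[CH2:3]=[O:5].C[C@H](c1ccoc1)[CH2:4][OH:7]`. As drawn, from left to right, this step is an uncatalysed transfer of two hydrogens from an alcohol to a carbonyl group.

What do you have on the left? One partner is methanol, `[CH3:3][OH:5]`. Its carbon, C3, carries H3 and two further hydrogens, and its oxygen, O5, carries H5. Look for a carbon group on C3 and you find none: C3 has O5 and its three hydrogens, nothing else.

The other partner is an aldehyde, `C[C@@H]([CH:4]=[O:7])c1ccoc1`. Its carbonyl carbon, C4, is double-bonded to O7, and it carries one hydrogen and one carbon neighbour. That neighbour is a stereocentre, and it bears a hydrogen, a methyl group and a furan ring. The furan ring has five atoms, one of them oxygen, and it is attached through the ring carbon one atom away from that oxygen. So C4 has a branched carbon next to it, while O7 has no neighbour but C4.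

Now, where does each named hydrogen go? H3 sits on C3 on the left and on C4 on the right: the H3-C3 bond breaks and the H3-C4 bond forms. H5 sits on O5 on the left and on O7 on the right: the O5-H5 bond breaks and the H5-O7 bond forms. That makes two bonds that form and two that break, and all four involve a hydrogen.

And the heavy atoms? No bond between heavy atoms is lost or made. C3-O5 rises to a double bond, which turns methanol into formaldehyde, `[CH2:3]=[O:5]`. C4-O7 drops to a single bond, which turns the aldehyde into the primary alcohol `C[C@@H]([CH2:4][OH:7])c1ccoc1`. In that alcohol C4 carries two hydrogens, O7 carries the former H5, and the stereocentre with its methyl group and furan ring stands as drawn on the left.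

At B3LYP-D3(BJ)/def2-SVP in the gas phase: electronic energies, counted from the complex of the two partners; a bond's progress is the share made of its change in Wiberg bond order between the path's two ends. This step's barrier is 33.4 kcal/mol and its reaction energy +9.8 kcal/mol. The saddle point in numbers: H3-C4 1.34 Å (bond order 0.47), H5-O7 1.18 Å (bond order 0.45), H3-C3 1.35 Å (bond order 0.47) and O5-H5 1.21 Å (bond order 0.42). There the four forming and breaking bonds have come 51% of their way on the mean; in its class, 93 steps computed alike, the median is 51% and eight of ten lie between 48% and 53%: this step lies inside that span. Halved at the median of their reaction energies, +5.8 kcal/mol, these steps show a median of 50% at the saddle points of the less uphill half and of 52% in the other half: in this class the bonds have come less far at the saddle points of the less uphill steps; this step is of the more uphill half. Its class beside two others computed alike, in the order of their median reaction energies; each gives that median and the median of how far the bonds have come at the saddle points: 156 steps of the kind a 1,3-dipolar cycloaddition of a nitrile imine to an alkyne: -108.0 kcal/mol, 15%; 1,479 steps of the kind a 1,3-dipolar cycloaddition of a nitrile oxide to an alkene: -34.6 kcal/mol, 26%; this step's own class, 93 steps: +5.8 kcal/mol, 51%. Eight of ten or more of the steps of this step's class keep within 3 points of its median; allow for as much on a next step of the class; less far the less uphill that next step is. At the more reliable ωB97M-V/def2-TZVP the median reaction energy for the 1,3-dipolar cycloaddition of a nitrile oxide to an alkene would be about -45 kcal/mol in place of -34.6 kcal/mol.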